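Start with what stays put: every bond, the methoxy-bearing benzene ring, the sulfonyl group, and the quaternary carbon with its methyl and hydroxamic acid arms all look the same on both sides of this step. Here is the drawing: `[CH2:7]([CH:4]1[CH2:2][CH2:6][CH2:3][CH2:5][CH2:1]1)[C@@](S(=O)(c1ccc(OC)cc1)=O)(C)C(=O)NO` The part that moves is the six-membered ring, read round as C4-C2-C6-C3-C5-C1, and the C7 link joins it to the quaternary carbon. No bond forms or breaks: this is a cyclohexane ring passing out of its chair. C7 on C4 is axial in the starting chair. The ring sets out as a chair and finishes as a twist-boat. Both geometries and energies rest on a neural network potential, OrbMol v2.

The forecaster began from the ring's poorer chair, with the arm on C4 pressing against the axial hydrogens on C5 and C6. It judged that this arm led straight to a packed quaternary carbon, yet that bulk could turn away from the ring, leaving the penalty only a little above that of a plain alkyl group. It then took the bare cyclohexane path as its yardstick and argued that part of the starting strain would be released along the way. As C4 flattened and the ring twisted, it pictured C7 moving toward a pseudo-equatorial place while the contacts across the ring faded. That relief was judged partial at the barrier top and fuller in the twist-boat, which pulled both the barrier and the end point down relative to the start. A counter-effect trimmed this a little, as the starting chair might enjoy a soft attraction between the ring and the aryl sulfonyl group in the gas phase, and the path would partly lose it. The polar groups, remote from the ring, were left to follow along, their amide-to-sulfonyl contact largely unchanged.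

Now for the calculation, following the ring from start to end. The potential aims to copy ωB97M-V/def2-TZVPD. The ring's puckering amplitude is 0.57 Å in the chair, 0.59 Å at the top and 0.77 Å in the twist-boat. The scale is gas-phase electronic energy, from the first minimum. The ring pays a barrier of 10.0 kcal/mol. A single initial conformer lies behind the barrier. Counted from the start, the final form is 5.6 kcal/mol higher. The twist-boat keeps a barrier of 4.4 kcal/mol for the way back.

Time to score the forecast. The guess of 9.5 kcal/mol for the barrier ended up 0.5 kcal/mol too low. On the end minus the start the forecaster named 4.0 kcal/mol, which is 1.6 kcal/mol too low.

Last note to self, on what this run covers. Whether this chair is the lower of the two was not computed. The step ends before the inverted chair, which was not calculated.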